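In `O=c1o[c:2](-c2ccccc2)[cH:7][cH:6][cH:9]1.OC[C:1]#[CH:4]>>O=C1O[C@@:2]2(c3ccccc3)[CH:7]=[CH:6][C@@H:9]1[C:1](CO)=[CH:4]2`, the ring carbon C2 of the pyrone carries the phenyl group and the ring oxygen, C9 stands next to the carbonyl carbon, C1 of the alkyne carries the hydroxymethyl group, and C4 bears a hydrogen. As drawn, from left to right, this step is a Diels-Alder reaction of a 2-pyrone with an alkyne. Two bonds form, C9-C1 and C2-C4. C1-C4, the triple bond of the alkyne, drops to a double bond, C2-C7 and C6-C9 drop to single bonds, and C6-C7 rises to a double bond. In the product the ester group bridges C2 and C9.

The forecaster judged that neither partner was electronically primed. It reasoned that the pyrone was a partly delocalized ring and that the alkyne was unactivated. The forecaster thought that the phenyl group on C2 lowered the reactant through conjugation, which would make the saddle point harder to reach. The forecaster inferred its barrier from these points. The forecaster argued that two new single bonds in place of two pi bonds would be favourable. It thought that the lost delocalization of the pyrone and the bridged frame would eat into that gain. The forecaster expected the step to run downhill overall.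

How high, then, is the climb, and where does it end? Barriers are counted from the separated molecules; unless something else is named they are given in electronic energy, in the gas phase, at ωB97M-V/def2-TZVP//B3LYP-D3(BJ)/def2-SVP. The calculation gives a 21.1 kcal/mol barrier in electronic energy above the separated molecules at ωB97M-V/def2-TZVP//B3LYP-D3(BJ)/def2-SVP in the gas phase. On the height of the climb, the blind forecast of 30.0 kcal/mol for the barrier in electronic energy above the separated molecules at ωB97M-V/def2-TZVP//B3LYP-D3(BJ)/def2-SVP in the gas phase lies 8.9 kcal/mol over the calculated value.

The same stationary points can be taken to other levels of theory. The barrier in electronic energy above the separated molecules in the gas phase, always with the saddle point and the minima on both sides as optimised at B3LYP-D3(BJ)/def2-SVP, comes to 18.0 kcal/mol at B3LYP-D3(BJ)/def2-SVP, 27.1 kcal/mol at B3LYP/6-31G(d), 19.8 kcal/mol at M06-2X/6-311+G(d,p) and 21.1 kcal/mol at ωB97M-V/def2-TZVP. Two of these levels can also be set against the one that supplied the geometries. Set against B3LYP-D3(BJ)/def2-SVP, B3LYP/6-31G(d)//B3LYP-D3(BJ)/def2-SVP raises the barrier, counted from the separated molecules, by 9.1 kcal/mol, both in electronic energy in the gas phase. Set against B3LYP-D3(BJ)/def2-SVP, M06-2X/6-311+G(d,p)//B3LYP-D3(BJ)/def2-SVP raises the barrier, counted from the separated molecules, by 1.8 kcal/mol, both in electronic energy in the gas phase.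

The last variation concerns the surroundings of the molecules, treated by two continuum models for each of two solvents. Going from the gas phase to a conductor-like polarizable continuum model of acetonitrile at B3LYP-D3(BJ)/def2-SVP, in electronic energy, raises the barrier, counted from the separated molecules, by 1.7 kcal/mol, and going from the gas phase to the SMD (solvation model based on density) continuum model of acetonitrile at B3LYP-D3(BJ)/def2-SVP, in electronic energy, raises the barrier, counted from the separated molecules, by 1.7 kcal/mol. Going from the gas phase to a conductor-like polarizable continuum model of toluene at B3LYP-D3(BJ)/def2-SVP, in electronic energy, moves the barrier, counted from the separated molecules, by 0.9 kcal/mol, which counts as about the same, while going from the gas phase to the SMD (solvation model based on density) continuum model of toluene at B3LYP-D3(BJ)/def2-SVP, in electronic energy, raises the barrier, counted from the separated molecules, by 1.3 kcal/mol.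

What remains is where the step leads. The path ends with a reaction energy in electronic energy between the minima at the two ends of the path at B3LYP-D3(BJ)/def2-SVP in the gas phase that comes to -27.7 kcal/mol. Next comes a reaction energy in electronic energy between the minima at the two ends of the path at ωB97M-V/def2-TZVP//B3LYP-D3(BJ)/def2-SVP in the gas phase that comes to -33.1 kcal/mol. Last stands a reaction energy in electronic energy between the separate, relaxed molecules of the two sides at ωB97M-V/def2-TZVP//B3LYP-D3(BJ)/def2-SVP in the gas phase that comes to -38.2 kcal/mol. The blind forecast of -18.0 kcal/mol for the reaction energy in electronic energy between the separate, relaxed molecules of the two sides at ωB97M-V/def2-TZVP//B3LYP-D3(BJ)/def2-SVP in the gas phase lies 20.2 kcal/mol over the calculated value.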